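The forecaster could see two drawn molecules, the product, the list of bonds that change, and the method by which the answer would be judged. It saw no energy, no length and no bond order of the calculation.

What do the structures say? To name the two molecules, partner A is `[CH2:2]=[CH:4]/[CH:1]=[CH:8]/Br`, which bears C1, C2, C4 and C8, and partner B is `CO/[CH:7]=[CH:6]/C#N`, which bears C6 and C7. In partner A the bromine sits on C8 and the other end of the carbon chain is the methylene carbon C2. In partner B the methoxy group sits on C7 and the cyano group on C6. The product `CO[C@H:7]1[CH2:2][CH:4]=[CH:1][C@@H:8](Br)[C@@H:6]1C#N` is a six-membered ring. C2-C7 forms and C8-C6 forms. C4-C1 rises to a double bond. C2-C4, C1-C8 and C7-C6 each drop to a single bond. The reacting atoms form a ring of six atoms at the transition state, in the exo arrangement.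

Which ends would pair most readily? The forecaster reasoned that the cyano group pulls electron density away and makes C7 the electrophilic end of partner B. It reasoned that the bromine lends a little lone-pair density and so enriches C2. The forecaster concluded that C2-C7 should be the shorter of the two new bonds at the transition state. It thought that C8-C6, which joins the two carbons that carry bromine and the cyano group, would be the poorer electronic match and should be noticeably longer.

How high should the climb be? The forecaster argued that the methoxy group would partly cancel what the cyano group supplies, and that the bromine would help only weakly. The barrier was therefore expected to be moderate, somewhat above that of a simpler pair.

Where on the path should the transition state sit? The forecaster reasoned that the reaction would release energy while the difference between the two new bonds would stay moderate. A transition state near the middle of the path was expected.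

Now the calculation, beginning with the geometry. The optimised saddle point has C2-C7 at 2.06 Å at the transition state. For this bond, the forecast of 2.15 Å for C2-C7 is 0.09 Å longer than the calculated value and counts as a hit.

The second new bond comes next: the same structure shows C8-C6 at 2.32 Å. The forecast of 2.38 Å for C8-C6 is 0.06 Å longer than the calculated value and counts as a hit. The vibration that carries the system over the saddle point appears as a single imaginary frequency of 563i cm-1.

How high is the saddle point? A convention is needed for the energies: what follows is electronic energy at ωB97M-V/def2-TZVP on geometries from B3LYP-D3(BJ)/def2-SVP in the gas phase wherever nothing else is named, with each barrier counted from the separated molecules. On the geometry's own method the climb comes out as a 19.7 kcal/mol barrier in electronic energy above the separated molecules at B3LYP-D3(BJ)/def2-SVP in the gas phase. Its parts are known as well: the 23.7 kcal/mol of electronic energy to distort partner A, the 15.0 kcal/mol of electronic energy to distort partner B and the electronic interaction energy of -19.0 kcal/mol between them add up to the barrier of 19.7 kcal/mol in electronic energy above the separated molecules at B3LYP-D3(BJ)/def2-SVP in the gas phase. The product side lies at a reaction energy of -40.0 kcal/mol in electronic energy between the separate, relaxed molecules of the two sides at ωB97M-V/def2-TZVP//B3LYP-D3(BJ)/def2-SVP in the gas phase. The refined energy of the saddle point amounts to a 25.7 kcal/mol barrier in electronic energy above the separated molecules at ωB97M-V/def2-TZVP//B3LYP-D3(BJ)/def2-SVP in the gas phase. Set against that number, the blind forecast of 23.0 kcal/mol for the barrier in electronic energy above the separated molecules at ωB97M-V/def2-TZVP//B3LYP-D3(BJ)/def2-SVP in the gas phase lies 2.7 kcal/mol under the calculated value.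

How far have the bonds come at the saddle point? A word on terms: by bond order is meant the Wiberg bond order in the IAO basis, by charge the IAO charge, at B3LYP-D3(BJ)/def2-SVP. In these terms C2-C7 has made 47% of its change in bond order at the transition state, and C8-C6 has made 34% of its change in bond order. As a single figure, on average the two forming bonds stand at 41% of their change in bond order. On the place of the saddle point along the path, the blind forecast that the transition state would be central holds: the transition state is central.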